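In `CCC[NH2+:1][BH3-:7].C[C:6](CF)=[O:8]>>CCC[NH:1][BH2:7].C[C@H:6](CF)[OH:8]`, the bonds H1-N1 and B7-H7 break and the bonds H1-O8 and H7-C6 form: H1 moves from N1 to O8, and H7 moves from B7 to C6. The partner that gives up both hydrogens is propylamine borane, an amine borane. Its N1 carries a propyl group, H1 and one further hydrogen, and is joined to B7, which carries H7 and two further hydrogens. As drawn, N1 has a formal positive charge and B7 a formal negative charge. The partner that takes up both hydrogens is fluoroacetone, a ketone. Its carbonyl carbon C6 is double-bonded to O8 and carries a methyl group and a fluoromethyl group. In the reaction, C6-O8 drops to a single bond. The new alcohol has the former H7 on C6, now a stereocentre, and the former H1 on O8, which forms a hydroxyl group. The other product is a neutral aminoborane, drawn with formal charges on neither N1 nor B7; N1 now bears one hydrogen and B7 two.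

The numbers of 41 reactions of our own computing, each, as drawn, a transfer of two hydrogens from an amine borane to a carbonyl group, stand together on a card (a summary in numbers, counted over reactions of one class) of this reaction's class; these reactions all pair ammonia borane with an aldehyde whose formyl group stands on a saturated carbon, or a ketone, or an amine borane with formaldehyde, an aldehyde whose formyl group stands on a saturated carbon, or a ketone; they have 8 to 11 non-hydrogen atoms in all. All energies here are electronic, at ωB97M-V/def2-TZVP//B3LYP-D3(BJ)/def2-SVP in the gas phase, and a barrier is measured from the separated molecules. 3.4 kcal/mol is the card's median barrier, and 1.3 kcal/mol to 7.8 kcal/mol holds eight of ten of its barriers. As an estimate for a member left out, the median of the others has a mean absolute error of 2.3 kcal/mol; for 46% of the members it lies within two kcal/mol. The estimate for this reaction is 3.4 kcal/mol: the median of the members beside it. Calculated, this reaction's barrier is 6.6 kcal/mol. The range of eight in ten of the card's barriers has this one inside it. The estimate missed by 3.2 kcal/mol, too low; that is larger than the card's mean error of 2.3 kcal/mol. At the saddle point, in eight of ten of the card's reactions H1-O8 measures between 1.31 Å and 1.44 Å; the card's estimate is 1.39 Å, the calculated length 1.37 Å; in eight of ten of the card's reactions H7-C6 measures between 1.37 Å and 1.42 Å; the card's estimate is 1.40 Å, the calculated length 1.36 Å; in eight of ten of the card's reactions H1-N1 measures between 1.11 Å and 1.18 Å; the card's estimate is 1.13 Å, the calculated length 1.15 Å; in eight of ten of the card's reactions B7-H7 measures between 1.35 Å and 1.38 Å; the card's estimate is 1.36 Å, the calculated length 1.38 Å.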